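The forecaster could see the drawn structures, the list of bonds that change, and the method to be applied; it could see no energy, no distance and no bond order. The reactant `[CH3:6][c:7]1[cH:9][c:8](O)[n:4][nH:1]1` is a five-membered ring with two adjacent nitrogen atoms, N1 and N4. N1 carries the hydrogen H1, and its neighbour C7 carries a methyl group whose carbon is C6. One hydrogen of that methyl group is H6. The products are `[CH2:6]=[C:7]1[CH:9]=[C:8](O)[N:4]=[N:1]1` and `[H][H]`. In the step N1-H1 breaks, C6-H6 breaks, and H6-H1 forms. The reacting atoms H1, N1, C7, C6 and H6 make up a ring of five atoms at the transition state. In the drawn product C6-C7 rises to a double bond and N4-N1 rises to a double bond, so the ring now bears a methylene group outside it.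

From these structures the forecaster reasoned that the product would give up the cyclic stabilisation of the reactant. It reasoned that the reaction should therefore cost energy. The forecaster judged the five-atom cycle to be geometrically tight, since the two hydrogens would have to swing toward each other across C7. It thought that the bond from nitrogen to hydrogen would be strong and polar, and that no base would be at hand to help. The forecaster assumed that the methyl group would get no help beyond its place next to the ring. On all this the forecaster expected a high barrier. It argued further that a costly reaction should shift the saddle point toward the products, so that the new bond between the hydrogens would be largely made and the old bonds would be stretched.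

The geometry comes before the energy. In the reactant the calculation gives an N1-H1 distance of 1.01 Å at the reactant end of the path and a C6-H6 distance of 1.10 Å. At the saddle point it gives lengths of 0.90 Å for H6-H1 and 1.78 Å for C6-H6 and 1.58 Å for N1-H1 at the transition state. For the free molecule of hydrogen the reference is an H6-H1 distance of 0.76 Å at the product end of the path.

How far each bond has gone calls for a definition: bond orders are Wiberg bond orders in the IAO basis and charges are IAO charges, at B3LYP-D3(BJ)/def2-SVP. On that scale, the calculation finds that H6-H1 stands at 62% of its change in bond order at the transition state. For the bond at the methyl carbon, C6-H6 stands at 70% of its change in bond order, and for the bond at nitrogen, N1-H1 stands at 71% of its change in bond order. Over all of them, the three forming and breaking bonds have made 68% of their change in bond order on average. The two breaking bonds can be set side by side: the bond order of C6-H6 at the transition state, 0.28, and that of N1-H1, 0.27, are about the same. The calculation also yields a synchronicity of 0.96 at the transition state, and along the path the bonds change in one stage. The ring takes part as well: the calculation gives C6-C7 with a bond order of 1.32 at the transition state and N4-N1 with a bond order of 1.44.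

The charges describe the two hydrogens. H1 goes from a charge of 0.28 e on H1 at the reactant end of the path to a charge of 0.12 e on H1 at the transition state. H6 goes from a charge of 0.14 e on H6 at the reactant end of the path to a charge of -0.06 e on H6 at the transition state.

Now the energies need their convention: unless something else is named, an energy here is an electronic energy at ωB97M-V/def2-TZVP on geometries from B3LYP-D3(BJ)/def2-SVP in the gas phase, and a barrier is counted from the minimum at the reactant end of the path. The calculation gives a reaction energy of 61.7 kcal/mol in electronic energy between the minima at the two ends of the path at ωB97M-V/def2-TZVP//B3LYP-D3(BJ)/def2-SVP in the gas phase. For the climb to the saddle point it gives a barrier of 111.2 kcal/mol in electronic energy above the minimum at the reactant end of the path at ωB97M-V/def2-TZVP//B3LYP-D3(BJ)/def2-SVP in the gas phase.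

The guesses can now be taken one at a time. On the height of the barrier, the blind forecast of 86.0 kcal/mol for the barrier in electronic energy above the minimum at the reactant end of the path at ωB97M-V/def2-TZVP//B3LYP-D3(BJ)/def2-SVP in the gas phase came out 25.2 kcal/mol too low. On the distance between the two hydrogens, the blind forecast of 1.00 Å for H6-H1 at the transition state came out 0.10 Å too long, which counts as a hit. On the bond at nitrogen, the forecast of 1.48 Å for N1-H1 came out 0.10 Å too short, which counts as a hit. On the place of the saddle point along the path, the blind forecast that the transition state would be late holds: the saddle point is late.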